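`N#CCC[C:5]1(CCC#N)[N:3]=[N:6][CH2:8][S:4]1`

A: C8-N6 and N3-C5 are the two bonds that have to break in `N#CCC[C:5]1(CCC#N)[N:3]=[N:6][CH2:8][S:4]1>>N#CCC[C-:5](CCC#N)[S+:4]=[CH2:8].[N:3]#[N:6]`. No new pair of atoms is joined.

B: What else changes in the drawing?

A: The reactant is a five-membered ring, and one ring carbon carries two identical side chains, each ending in a cyano group. C8-S4 rises to a double bond, and N6-N3 rises to a triple bond in the departing dinitrogen. On the product side, C5 bears a formal negative charge and S4 a formal positive one.

B: What do we call the step?

A: The step drawn here, read from left to right, is a loss of dinitrogen from a 2,5-dihydro-1,3,4-thiadiazole to a reactive thiocarbonyl ylide, which goes on to a thiirane in the Barton-Kellogg olefination.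

B: How high is its saddle point? And when someone quotes "the barrier", which number is meant?

A: Let us fix the ground. The level is ωB97M-V/def2-TZVP//B3LYP-D3(BJ)/def2-SVP in the gas phase, the energies are given in electronic energy and a barrier is counted from the reactant at its lowest located minimum, unless something else is named. On that ground, the calculation gives a barrier of 33.0 kcal/mol above the reactant at its lowest located minimum, in electronic energy at ωB97M-V/def2-TZVP//B3LYP-D3(BJ)/def2-SVP in the gas phase.

B: That is the bare electronic number. What comes of it with zero-point energy?

A: The computed step then has a barrier of 30.2 kcal/mol above the reactant at its lowest located minimum, in electronic energy with zero-point energy at ωB97M-V/def2-TZVP//B3LYP-D3(BJ)/def2-SVP in the gas phase.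

B: And the enthalpy? What is that quantity, strictly?

A: The enthalpy of activation is the enthalpy of the saddle point minus the enthalpy of the reactant, with the thermal energy of both counted in. For this step the calculation arrives at a barrier of 30.6 kcal/mol above the reactant at its lowest located minimum, in enthalpy at ωB97M-V/def2-TZVP//B3LYP-D3(BJ)/def2-SVP in the gas phase.

B: Now free energy, with every mode treated as harmonic.

A: The saddle point then comes out with a barrier of 29.3 kcal/mol above the reactant at its lowest located minimum, in free energy (harmonic, 1 atm) at ωB97M-V/def2-TZVP//B3LYP-D3(BJ)/def2-SVP in the gas phase.

B: What happens when the low modes are handled separately?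

A: That treatment yields a barrier of 29.7 kcal/mol above the reactant at its lowest located minimum, in free energy (low modes after Grimme, 1 atm) at ωB97M-V/def2-TZVP//B3LYP-D3(BJ)/def2-SVP in the gas phase.

B: One setting remains, the standard state. Which numbers belong to the other one?

A: The harmonic treatment gives a barrier of 29.3 kcal/mol above the reactant at its lowest located minimum, in free energy (harmonic, 1 M) at ωB97M-V/def2-TZVP//B3LYP-D3(BJ)/def2-SVP in the gas phase. The treatment of the low modes brings a barrier of 29.7 kcal/mol above the reactant at its lowest located minimum, in free energy (low modes after Grimme, 1 M) at ωB97M-V/def2-TZVP//B3LYP-D3(BJ)/def2-SVP in the gas phase.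

B: Where does the step lead, once the dinitrogen has gone?

A: The step has a reaction energy that comes to 10.0 kcal/mol between the minima at the two ends of the path, in electronic energy at B3LYP-D3(BJ)/def2-SVP in the gas phase. The path shows a reaction energy that comes to 5.4 kcal/mol between the minima at the two ends of the path, in electronic energy at ωB97M-V/def2-TZVP//B3LYP-D3(BJ)/def2-SVP in the gas phase.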